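`C[C:9]#[N+:5][C-:6](c1ccc([N+](=O)[O-])cc1)[CH:8]=[CH2:1]`

Bonds to make and break, by label: look at C9-C1, C8-C1, C6-C8 and C9-N5 in this drawing: `C[C:9]#[N+:5][C-:6](c1ccc([N+](=O)[O-])cc1)[CH:8]=[CH2:1]>>C[C:9]1=[N:5][C:6](c2ccc([N+](=O)[O-])cc2)=[CH:8][CH2:1]1`. The step drawn here, read from left to right, is a 1,5-electrocyclisation of a C-vinyl nitrile ylide.

Notes on the left side: one open-chain molecule, with the five atoms C9, N5, C6, C8 and C1 strung in a row and C9 and C1 at the two ends of that row. C9 is the nitrile carbon and bears a methyl group. N5 carries a formal plus charge. C6 carries a formal minus charge and a para-nitrophenyl group. C8 and C1 are the two carbons of the vinyl group on C6: C8 has one hydrogen, and C1 is a methylene end with two hydrogens.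

Right side: again one molecule, now a five-membered ring with one nitrogen and four carbons. The formal charges on N5 and C6 are absent here.

New on the product side is C9-C1, the single bond that closes the ring and joins the methyl-bearing carbon to the methylene end. No bond breaks outright, and no atom leaves the molecule. C8-C1 drops to a single bond. C6-C8 rises to a double bond, which puts the para-nitrophenyl group on a doubly bonded ring carbon. C9-N5 is drawn triple on the left and double on the right. C1 is the one ring atom with no double bond to it.

The level is B3LYP-D3(BJ)/def2-SVP in the gas phase, for geometries and harmonic frequencies too; the class is one in which one molecule becomes another; a reaction energy here is the product side's energy less the reactant side's, taken between the reactant and the product, each at its lowest located minimum. A correction of +1.9 kcal/mol leads from this step's reaction energy of -42.1 kcal/mol in electronic energy to -40.2 kcal/mol with zero-point energy. Every vibration keeps some energy even at absolute zero, its zero-point energy; the number of molecules stays the same, so no free motion is traded for vibration: the correction comes from vibrations that have grown stiffer or softer. Whatever the class, over 14,077 computed steps in which one molecule becomes another, the largest with 26 non-hydrogen atoms, the corrections have their median at 0.0 kcal/mol; -0.9 kcal/mol to +1.8 kcal/mol holds four in five; where no class is known, nothing is added to the electronic reaction energy; keep a margin of 1.8 kcal/mol. In this one class 99 steps are counted: median correction +1.9 kcal/mol, four fifths of them between +1.6 kcal/mol and +2.1 kcal/mol; this step's own correction lies inside that range. The reaction energy with zero-point energy of a further step of this class is estimated by its electronic reaction energy plus 1.9 kcal/mol, the margin being 0.3 kcal/mol, that range's farthest reach from its median; it is the correction's spread that the margin measures: how accurate the reaction energy is at this level is another matter. On this step the coarser rule adds nothing: -42.1 kcal/mol against -40.2 kcal/mol computed, 1.9 kcal/mol apart, outside the coarser rule's margin of 1.8 kcal/mol. The class's rule on this step: -42.1 kcal/mol plus 1.9 kcal/mol gives -40.2 kcal/mol, which is the computed value to the tenth; of the two the class's rule lands nearer. This step's electronic reaction energy is better taken from ωB97M-V/def2-TZVP, which on the same geometries gives -52.0 kcal/mol.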